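Take the two structures as drawn, `N#CC[N:3]=[N+:1]=[N-:8].COC(=O)[C:7]1=[CH:6]C(=O)C=CC1=O>>COC(=O)[C@@:7]12C(=O)C=CC(=O)[C@@H:6]1[N:3](CC#N)[N:1]=[N:8]2`, and look at what sits on the reacting atoms. On the left you have a chain of three nitrogens, N3, N1 and N8, and N3 carries a methylene group with a cyano group on it. What does the other molecule offer? It offers a six-membered ring with the double bond C6-C7. C7 carries the ester group, C6 carries a hydrogen, and each of the two has a ring carbonyl group as a neighbour. Which bonds must form? N3-C6 forms and N8-C7 forms, so a new five-membered ring closes through C6, C7, N8, N1 and N3. In the drawing, N3-N1 drops to a single bond, and so does C6-C7.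

As drawn, from left to right, this step is a 1,3-dipolar cycloaddition of an azide to an alkene.

Where were the structures found? The saddle point and the minima on both sides were optimised at B3LYP-D3(BJ)/def2-SVP in the gas phase. At the saddle point the reacting atoms form a ring of five atoms, and the structure is s-cis: the non-reacting exocyclic carbonyl group on C7 has its oxygen on the same side of its bond to C7 as the double bond C6-C7.

Two questions are now open for you. How high is the barrier? And how far does that number differ when other levels are applied as single points to these structures?

Energies are given in electronic energy at B3LYP-D3(BJ)/def2-SVP in the gas phase and a barrier is counted from the separated molecules, unless something else is named. Start where the geometries were optimised: the calculation gives a barrier of 5.7 kcal/mol above the separated molecules, in electronic energy at B3LYP-D3(BJ)/def2-SVP in the gas phase. For the step as a whole, from the two reactants to the product, you get a -22.2 kcal/mol reaction energy between the separate, relaxed molecules of the two sides, in electronic energy at B3LYP-D3(BJ)/def2-SVP in the gas phase.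

Now take the first single point. What barrier comes out? Here you read a barrier of 9.9 kcal/mol above the separated molecules, in electronic energy at PBE0-D3(BJ)/def2-TZVP//B3LYP-D3(BJ)/def2-SVP in the gas phase. Set against B3LYP-D3(BJ)/def2-SVP, PBE0-D3(BJ)/def2-TZVP//B3LYP-D3(BJ)/def2-SVP raises the barrier, counted from the separated molecules, by 4.2 kcal/mol; both barriers are in electronic energy in the gas phase. For the step as a whole, this single point yields a -23.7 kcal/mol reaction energy between the separate, relaxed molecules of the two sides, in electronic energy at PBE0-D3(BJ)/def2-TZVP//B3LYP-D3(BJ)/def2-SVP in the gas phase.

Next in line is the second single point. And the barrier? The computed value is a barrier of 9.3 kcal/mol above the separated molecules, in electronic energy at ωB97X-D/def2-SVP//B3LYP-D3(BJ)/def2-SVP in the gas phase. Set against B3LYP-D3(BJ)/def2-SVP, ωB97X-D/def2-SVP//B3LYP-D3(BJ)/def2-SVP raises the barrier, counted from the separated molecules, by 3.6 kcal/mol; both barriers are in electronic energy in the gas phase. For the step as a whole, you finish with a -28.9 kcal/mol reaction energy between the separate, relaxed molecules of the two sides, in electronic energy at ωB97X-D/def2-SVP//B3LYP-D3(BJ)/def2-SVP in the gas phase.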